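Student: Starting from the structures alone, how do I follow this reaction, `CC/[CH:7]=[N+:1](/C)[O-:4].FC(F)(F)C(F)(F)[CH:9]=[CH2:5]>>CC[C@H:7]1[N:1](C)[O:4][CH2:5][C@H:9]1C(F)(F)C(F)(F)F`, from one end to the other?

Tutor: Take it slowly and start with the bonds. Two bonds have to be made. C7-C9 forms between the carbon that bears the ethyl group and the carbon that bears the pentafluoroethyl group, and O4-C5 forms between the oxygen and the methylene end. Nothing has to break as drawn. C7-N1 drops to a single bond, and C9-C5 drops to a single bond.

As drawn, from left to right, this step is a 1,3-dipolar cycloaddition of a nitrone to an alkene.

Now read each partner atom by atom. In `CC/[CH:7]=[N+:1](/C)[O-:4]`, N1 carries the positive formal charge and a methyl group, O4 carries the negative formal charge, and C7 is doubly bonded to N1 and bears the ethyl group. In `FC(F)(F)C(F)(F)[CH:9]=[CH2:5]`, C9 and C5 share the double bond, C9 bears the pentafluoroethyl group, and C5 is the methylene end. The drawn product `CC[C@@H:7]1[C@H:9](C(F)(F)C(F)(F)F)[CH2:5][O:4][N:1]1C` has a five-membered ring of C7, N1, O4, C5 and C9. The transition state on this path is the exo one, with the pentafluoroethyl group as the reference group.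

With the structures clear, we can walk the path from the reactant end and stop wherever a question comes up. Two conventions for the walk: what follows is electronic energy at B3LYP-D3(BJ)/def2-SVP in the gas phase, with each barrier counted from the complex of the two partners, wherever nothing else is named. By bond order is meant the Wiberg bond order in the IAO basis. The path runs in one stage.

Keep your eye on the two new bonds, C7-C9 and O4-C5.

Once 3% of the stretch of the path in which the bonds change lies behind, the electronic energy at B3LYP-D3(BJ)/def2-SVP in the gas phase has come to 5.3 kcal/mol above the complex of the two partners; C7-C9 measures 2.77 Å (bond order 0.06), O4-C5 measures 2.51 Å (0.09).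

Where does the transition state lie? 53% of the stretch of the path in which the bonds change lies before the transition state.

Now look at C7-C9 and O4-C5 again. Once 53% of the stretch of the path in which the bonds change lies behind, the electronic energy at B3LYP-D3(BJ)/def2-SVP in the gas phase has come to 14.0 kcal/mol above the complex of the two partners; C7-C9 measures 2.26 Å (bond order 0.35), O4-C5 measures 2.02 Å (0.41).

How high is the barrier? The calculation finds a 14.0 kcal/mol barrier in electronic energy above the complex of the two partners at B3LYP-D3(BJ)/def2-SVP in the gas phase. Beside it stands a 17.5 kcal/mol barrier in electronic energy above the complex of the two partners at ωB97M-V/def2-TZVP//B3LYP-D3(BJ)/def2-SVP in the gas phase.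

How far have the two new bonds come at the transition state? The two forming bonds have made 39% of their change in bond order at the transition state, on average: by that measure (under 40% early, over 60% late) it is early; where it lies on the way, in per cent of the stretch, is another measure.

At 53% of the stretch of the path in which the bonds change, the path is not yet at its end: the energy there lies 35.8 kcal/mol above the minimum at the product end of the path. The calculation gives a -21.8 kcal/mol reaction energy in electronic energy between the minima at the two ends of the path at B3LYP-D3(BJ)/def2-SVP in the gas phase.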